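The question is how the step `CC(C)/[CH:1]=[S+:3]/[O-:2].C[C:5](CC#N)=[CH2:4]>>CC(C)[C@@H:1]1[S:3][O:2][C@:5](C)(CC#N)[CH2:4]1` runs along its path: which bonds change, where the transition state lies and how high it stands.

In the sulfine `CC(C)/[CH:1]=[S+:3]/[O-:2]`, C1 carries an isopropyl group and one hydrogen and is joined by a double bond to S3. S3 holds the formal positive charge and is bonded to O2, which holds the formal negative charge. In the alkene `[CH2:4]=[C:5](C)CC#N`, C5 carries a methyl group and a cyanomethyl group and is joined by a double bond to C4, a methylene end. In the drawn product `CC(C)[C@H:1]1[CH2:4][C@@:5](C)(CC#N)[O:2][S:3]1`, C1 is bonded to C4 and O2 is bonded to C5, so two bonds form, C1-C4 and O2-C5, and a ring of five atoms closes: C1, C4, C5, O2 and S3. C4-C5 drops to a single bond, and so does C1-S3. S3 and O2 stay bonded to each other in the ring, and neither holds a formal charge there. The isopropyl group stays on C1, and the methyl and cyanomethyl groups stay on C5.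

The step drawn here, read from left to right, is a 1,3-dipolar cycloaddition of a sulfine (a thiocarbonyl oxide) to an alkene. This sulfine has two forms, and this step starts from the one with the larger group on carbon across from the oxygen; its barrier and reaction energy count from that form alone. With the methyl group on C5 as the reference group, the transition state is exo, and its reacting atoms form a ring of five atoms.

For the numbers that come, unless something else is named, barriers are counted from the complex of the two partners and given in electronic energy, in the gas phase, at B3LYP-D3(BJ)/def2-SVP. In the same way, charges are IAO charges and bond orders are Wiberg bond orders in the IAO basis.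

The bonds to watch are C1-C4 and O2-C5. In the calculation, 26% of the way along the stretch of the path in which the bonds change, the electronic energy at B3LYP-D3(BJ)/def2-SVP in the gas phase lies 12.8 kcal/mol above the complex of the two partners; C1-C4 measures 2.41 Å (bond order 0.18), O2-C5 measures 2.47 Å (0.11).

Where does the transition state lie? The transition state is reached at 43% of the stretch of the path in which the bonds change.

How high does it stand? Its height comes out as a 15.0 kcal/mol barrier at B3LYP-D3(BJ)/def2-SVP in the gas phase, in electronic energy, above the complex of the two partners. A second calculation gives a 21.9 kcal/mol barrier at ωB97M-V/def2-TZVP//B3LYP-D3(BJ)/def2-SVP in the gas phase, in electronic energy, above the complex of the two partners.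

How far have the two forming bonds come at that transition state? The two forming bonds have made 32% of their change in bond order at the transition state, on average: by that measure (under 40% early, over 60% late) it is early; where it lies on the way, in per cent of the stretch, is another measure. The path runs in one stage.

The same two bonds, C1-C4 and O2-C5, are the ones to read on the other side of the transition state. In the calculation, 98% of the way along the stretch of the path in which the bonds change, the electronic energy at B3LYP-D3(BJ)/def2-SVP in the gas phase lies 26.6 kcal/mol below the complex of the two partners; C1-C4 measures 1.58 Å (bond order 0.98), O2-C5 measures 1.62 Å (0.84). At 98% of that stretch the path is not yet at its end: the energy there lies 11.9 kcal/mol above the minimum at the product end of the path. The calculation finds a reaction energy of -38.5 kcal/mol at B3LYP-D3(BJ)/def2-SVP in the gas phase, in electronic energy, between the minima at the two ends of the path. A basis as small as def2-SVP describes oxidised sulfur poorly. B3LYP-D3(BJ)/def2-SVP puts this step's reaction energy too low: on the same geometries ωB97M-V/def2-TZVP gives -33.6 kcal/mol.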